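The forecaster could see the drawn structures, the bonds that change, the level and the medium; it could see no number of the calculation. The step before it is `O=[C:3]([N:2]=[N+:4]=[N-:7])[C:6]1(c2ccccn2)CC1>>[N:7]#[N:4].O=[C:3]=[N:2][C:6]1(c2ccccn2)CC1`. The step drawn here, read from left to right, is a Curtius rearrangement. On the left, the carbonyl carbon C3 carries the oxygen, the azide chain through N2, and the ring carbon C6. C6 belongs to a three-membered ring with two methylene carbons, and it also bears a pyridine ring, joined through the carbon next to the ring nitrogen. On the right, N4 and N7 have left as dinitrogen, and C6 stands on N2. The drawn structures require two bonds to break, C6-C3 and N2-N4, and one to form, C6-N2. C3-N2 rises to a double bond, and N4-N7 ends as the triple bond of dinitrogen.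

The forecaster pictured these changes in one motion. It reasoned that C6 would be held in a three-centre bridge between C3 and N2. It assumed that C6 would never become a free cation or radical. The bent bonds of the cyclopropane carbon were expected to take part readily in such a bridged arrangement. The forecaster argued that the pyridyl ring and the extra ring carbons should help C6 carry partial positive charge. Both effects should lower the barrier relative to a plain methyl group. The forecaster thought that the electron-withdrawing pyridine nitrogen should temper that benefit slightly. At the transition state, the departure of nitrogen was expected to lead, with N2-N4 strongly stretched. C6-C3 should be lengthened and still clearly interacting, and the new C6-N2 bond should be only partly formed. The forecaster concluded that a transition state with advanced bond breaking and incomplete bond formation should be central.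

The calculation locates a saddle point with a single imaginary frequency of 550i cm-1, and the path has a single stage. How high is the climb to it? Here the level is ωB97M-V/def2-TZVP//B3LYP-D3(BJ)/def2-SVP in the gas phase and the energies are given in electronic energy, unless something else is named; a barrier is counted from the reactant at its lowest located minimum. The calculation gives a barrier in electronic energy above the reactant at its lowest located minimum at ωB97M-V/def2-TZVP//B3LYP-D3(BJ)/def2-SVP in the gas phase that comes to 29.7 kcal/mol. The blind forecast of 26.0 kcal/mol for the barrier in electronic energy above the reactant at its lowest located minimum at ωB97M-V/def2-TZVP//B3LYP-D3(BJ)/def2-SVP in the gas phase was 3.7 kcal/mol too low. For the overall change from the azide to dinitrogen and the isocyanate, the computed value is a reaction energy in electronic energy between the separate, relaxed molecules of the two sides at ωB97M-V/def2-TZVP//B3LYP-D3(BJ)/def2-SVP in the gas phase that comes to -51.6 kcal/mol.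

The geometry comes next, beginning with the bond that ties C6 to the carbonyl carbon. The optimised structures have C6-C3 at 1.49 Å at the reactant end of the path and C6-C3 at 1.57 Å at the transition state. The forecast of 1.88 Å for C6-C3 was 0.31 Å too long. Along the azide chain the path runs from N2-N4 at 1.24 Å at the reactant end of the path to N2-N4 at 1.79 Å at the transition state. The forecast of 1.62 Å for N2-N4 was 0.17 Å too short. The new bond stands with C6-N2 at 2.14 Å, and the path ends with C6-N2 at 1.41 Å at the product end of the path.

Lengths alone leave open how far each bond has travelled, so a second measure is needed. For that measure, the bond orders are of Wiberg's kind, in the IAO basis and the charges are IAO charges, at B3LYP-D3(BJ)/def2-SVP. The bond order of C6-C3 at the transition state, 0.80, is larger than that of N2-N4, 0.49. The new bond has a bond order of 0.17 for C6-N2 at the transition state, and the two bonds that gain order have a bond order of 1.43 for C3-N2 and a bond order of 2.87 for N4-N7. On the departing nitrogen, N4 carries a charge of 0.36 e on N4 at the reactant end of the path and a charge of 0.14 e on N4 at the transition state. Its neighbour N2 carries a charge of -0.33 e on N2 at the reactant end of the path and a charge of -0.25 e on N2 at the transition state.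

What moves in the imaginary mode? N2-N4 makes up 70% of the stretching of the three forming and breaking bonds in the imaginary mode, and C6-N2 makes up 28% of the stretching of the three forming and breaking bonds in the imaginary mode. C6-C3 makes up 2% of the stretching of the three forming and breaking bonds in the imaginary mode. The progress of the bonds can be read in the same way. N2-N4 stands at 66% of its change in bond order at the transition state, and C6-C3 stands at 22% of its change in bond order. C6-N2 stands at 16% of its change in bond order. On average the three forming and breaking bonds stand at 35% of their change in bond order, with a synchronicity of 0.54 at the transition state. Along the path C6-C3 lags behind N2-N4, and along the path C6-N2 lags behind N2-N4. Concerning the overall character of the saddle point, the blind forecast that the transition state would be central does not hold: the transition state is early.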